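Let us begin with what the forecaster has in front of it: the drawing of the step, the list of bonds that change, the level and the medium. It has no energy, no distance and no bond order from the calculation. Here is the drawing on our board: `[CH2:2]=[CH2:8].[H]/N=C(/N)[C:9](N)([OH:3])[NH2:6]>>[H]/N=C(N)\[C:9](N)=[N:6]\[H].[CH3:2][CH2:8][OH:3]`. Partner A is `[H]/N=C(/N)[C:9](N)([NH2:6])[OH:3]`, which bears H6, O3, N6 and C9, and partner B is `[CH2:2]=[CH2:8]`, which bears C2 and C8.

Let us read the drawing slowly. C9 carries four groups: the hydroxyl oxygen O3, the nitrogen N6 with H6 on it, a further amino group, and a carbon with a double bond to nitrogen. N6 bears a second hydrogen, and that one stays. Partner B is just the double bond C2-C8 with its hydrogens. Two bonds form, C2-H6 and C8-O3. Two bonds break, H6-N6 and O3-C9. C9-N6 rises to a double bond, and C8-C2 drops to a single bond. Now walk round from H6: we pass N6, C9, O3, C8 and C2, and then we are back at H6. The reacting atoms form a ring of six atoms at the transition state.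

What did the forecaster make of this? The forecaster reasoned that two strong sigma bonds would have to break. It reasoned that partner B would bring no polarization to help. It thought the hydroxyl would be a poor leaving group. The forecaster expected the nitrogen lone pairs around C9 to stabilize the developing double bond. Even so, the forecaster concluded that the transfer through the ring would be costly. For the geometry, the forecaster assumed that the hydrogen would sit about midway. H6-N6 should be stretched yet still present, and C2-H6 should still be long. The overall exchange should be close to thermoneutral, so the transition state should sit near the middle of the path.

Now we turn to the calculation, and to the height of the climb. We need one convention for it: barriers are counted from the complex of the two partners; unless something else is named they are given in electronic energy, in the gas phase, at ωB97M-V/def2-TZVP//B3LYP-D3(BJ)/def2-SVP. The computed step has a barrier in electronic energy above the complex of the two partners at ωB97M-V/def2-TZVP//B3LYP-D3(BJ)/def2-SVP in the gas phase that comes to 58.1 kcal/mol. The blind forecast of 50.0 kcal/mol for the barrier in electronic energy above the complex of the two partners at ωB97M-V/def2-TZVP//B3LYP-D3(BJ)/def2-SVP in the gas phase came out 8.1 kcal/mol too low.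

Next we go round the ring at the saddle point, beginning at the hydrogen's new partner. For C2-H6 the optimised structures give a C2-H6 distance of 1.10 Å at the product end of the path and a C2-H6 distance of 1.59 Å at the transition state. The forecast of 1.45 Å for C2-H6 came out 0.14 Å too short.

Then we take the bond that the hydrogen leaves. The calculation has an H6-N6 distance of 1.02 Å at the reactant end of the path and an H6-N6 distance of 1.16 Å at the transition state. The forecast of 1.25 Å for H6-N6 came out 0.09 Å too long, which counts as a hit.

Now we come to the oxygen. At its old carbon we find an O3-C9 distance of 1.43 Å at the reactant end of the path and an O3-C9 distance of 2.15 Å at the transition state. At its new carbon we find a C8-O3 distance of 1.89 Å and a C8-O3 distance of 1.43 Å at the product end of the path.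

Distances alone leave us short of a common scale for all these bonds, so we add one: by bond order is meant the Wiberg bond order in the IAO basis, by charge the IAO charge, at B3LYP-D3(BJ)/def2-SVP. Among the forming bonds, the bond order of C2-H6 at the transition state, 0.28, is smaller than that of C8-O3, 0.48. Among the breaking bonds, the bond order of H6-N6 at the transition state, 0.60, is larger than that of O3-C9, 0.23. The remaining pair in the ring carries a C9-N6 bond order of 1.39 at the transition state and a C8-C2 bond order of 1.43.

What do the atoms of partner B and the oxygen carry? The carbon that takes the hydrogen shows C2 with a charge of -0.29 e at the reactant end of the path and C2 with a charge of -0.53 e at the transition state. The carbon that takes the oxygen shows C8 with a charge of -0.27 e at the reactant end of the path and C8 with a charge of -0.09 e at the transition state. The oxygen itself shows O3 with a charge of -0.56 e at the reactant end of the path and O3 with a charge of -0.69 e at the transition state.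

How far has each bond come, then? C2-H6 has covered 28% of the way to its product bond order, and H6-N6 has covered 33% of the way to its product bond order. C8-O3 has covered 50% of the way to its product bond order, and O3-C9 has covered 75% of the way to its product bond order. On average the four forming and breaking bonds stand at 47% of their change in bond order, with a synchronicity of 0.77 at the transition state. The blind forecast that the transition state would be central holds: this is a central transition state.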